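Which bonds change from one side to the other in `FC(F)[C@@H:8]([CH:5]=[CH2:7])[O:3][C:9](C(F)(F)F)=[NH:2]>>FC(F)/[CH:8]=[CH:5]/[CH2:7][NH:2][C:9](C(F)(F)F)=[O:3]`, and what margin do I keep on a further step of this class?

Start with the bonds that have to be made and broken: the new bond N2-C7 has to be made, and the bond O3-C8 has to be broken. As drawn, from left to right, this step is a [3,3]-sigmatropic rearrangement of an allylic imidate to an amide (the Overman type).

On the left stands the imidate. C8 is a stereocentre and carries one hydrogen, a difluoromethyl group, O3 and C5. C5 is joined by a double bond to C7, a methylene end. O3 links C8 to C9, and C9 carries a trifluoromethyl group and a double bond to N2, which bears one hydrogen.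

On the right stands the amide. N2 stands between C9 and C7, and O3 is now the carbonyl oxygen on C9. C9-O3 rises to a double bond, and N2-C9 drops to a single bond. C8-C5 rises to a double bond, and C5-C7 drops to a single bond. This new double bond is drawn trans, with the difluoromethyl group on C8 and the methylene carbon C7 on opposite sides of it. C8 is no longer a stereocentre.

Only the level of the energy changes: the geometries are those of B3LYP-D3(BJ)/def2-SVP; each reaction energy is taken between the reactant and the product, each at its lowest located minimum; the comparison is of electronic energies in the gas phase. This step's reaction energy reads -19.0 kcal/mol at B3LYP-D3(BJ)/def2-SVP and -17.1 kcal/mol at ωB97M-V/def2-TZVP; that is a shift of +1.9 kcal/mol. For this class (279 counted steps), the median shift is +2.6 kcal/mol, with eight of ten between +0.6 kcal/mol and +4.7 kcal/mol; among those counted, this step lies inside that span. For a further step in this class, the class's rule gives its reaction energy at ωB97M-V/def2-TZVP as the one at B3LYP-D3(BJ)/def2-SVP plus 2.6 kcal/mol, allowing 2.1 kcal/mol (how far the span above reaches from its median); it is the shift's spread that the margin measures: how near either level comes to the true value is another matter. Applied to this step, the rule turns -19.0 kcal/mol into -16.4 kcal/mol (plus 2.6 kcal/mol); the calculation at ωB97M-V/def2-TZVP has -17.1 kcal/mol; 0.7 kcal/mol apart, inside the margin.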